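Six alkynes meet one azide at the same pair of carbons: which other quantity changes from member to member along with the barrier?

Take the difluoromethyl member, drawn as `CS(=O)(=O)[N:4]=[N+:8]=[N-:2].FC(F)[C:9]#[CH:5]>>CS(=O)(=O)[n:4]1[n:8][n:2][cH:5][c:9]1C(F)F`. The azide `CS(=O)(=O)[N:4]=[N+:8]=[N-:2]` bears the sulfonyl group on N4, and its chain of three nitrogens runs N4, N8, N2. The alkyne `[CH:5]#[C:9]C(F)F` has a hydrogen on C5 and the varied group on C9. Two bonds form, N4-C9 and N2-C5, and the two molecules close into a ring of five atoms: N4, N8, N2, C5, C9. The drawing fixes which ends meet: the carbon with the group goes to the nitrogen with the sulfonyl group, and the carbon with the hydrogen goes to the far end of the chain. N8 takes up no new bond and ends up between N4 and N2 in the ring of the product `CS(=O)(=O)n1nncc1C(F)F`.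

The azide and these bonds are common to all six members. What differs is the group on C9, which stands directly on a reacting atom. In the product, that group stands on the ring atom next to N4. As drawn, the members fall into two groups. In the difluoromethyl member and the dimethoxymethyl member `[CH:5]#[C:9]C(OC)OC`, C9 is bonded to a saturated carbon that carries one hydrogen and either two fluorines or two oxygens. In the other four, C9 is bonded to a ring carbon. The 2-furyl member `C#Cc1ccco1` joins at the carbon beside the ring oxygen, and the 3-furyl member `C#Cc1ccoc1` at a carbon with one carbon between it and that oxygen. The 4-pyridyl member `C#Cc1ccncc1` joins at the carbon across the ring from nitrogen, and the 4-bromophenyl member `C#Cc1ccc(Br)cc1` at the carbon across the ring from the one bearing bromine.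

How high is the climb in each? For the energies, the setting, unless another is named: electronic energy, ωB97M-V/def2-TZVP//B3LYP-D3(BJ)/def2-SVP, the gas phase, with a barrier measured from the separated molecules. The lowest barriers in electronic energy above the separated molecules at ωB97M-V/def2-TZVP//B3LYP-D3(BJ)/def2-SVP in the gas phase in the series are about the same: 16.7 kcal/mol for the dimethoxymethyl member and 17.5 kcal/mol for the difluoromethyl member. Among the ring-bearing members, the barrier in electronic energy above the separated molecules at ωB97M-V/def2-TZVP//B3LYP-D3(BJ)/def2-SVP in the gas phase for the 3-furyl member, 20.8 kcal/mol, is higher than that for the 2-furyl member, 19.5 kcal/mol. The remaining two come out with a barrier for the 4-pyridyl member of 20.3 kcal/mol in electronic energy above the separated molecules at ωB97M-V/def2-TZVP//B3LYP-D3(BJ)/def2-SVP in the gas phase and a barrier for the 4-bromophenyl member of 20.3 kcal/mol in electronic energy above the separated molecules at ωB97M-V/def2-TZVP//B3LYP-D3(BJ)/def2-SVP in the gas phase. The six members cover a range of 4.1 kcal/mol between the lowest and the highest value of the barrier in electronic energy above the separated molecules at ωB97M-V/def2-TZVP//B3LYP-D3(BJ)/def2-SVP in the gas phase in the series.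

How far have the new bonds come at the saddle point? Here by bond order is meant the Wiberg bond order in the IAO basis, at B3LYP-D3(BJ)/def2-SVP. The transition state is early in all six members. Taking one member from each drawn group, the two forming bonds have made 23% of their change in bond order on average at the transition state of the difluoromethyl member, and the two forming bonds have made 22% of their change in bond order on average at the transition state of the 2-furyl member.

How evenly the two bonds change is the next quantity. In rising order of the synchronicity at the transition state: the 2-furyl member, 0.75, and the 3-furyl member, 0.77, and the 4-bromophenyl member, 0.77, and the 4-pyridyl member, 0.80, about the same; the dimethoxymethyl member, 0.92, and the difluoromethyl member, 0.94, about the same. Bond by bond, at the transition state of the difluoromethyl member, N2-C5 and N4-C9 are about equally far along, and at the transition state of the dimethoxymethyl member, N2-C5 and N4-C9 are about equally far along. Turning to a ring on C9, N4-C9 stands at 17% of its change in bond order at the transition state of the 2-furyl member, and N2-C5 stands at 28% of its change in bond order.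

Now a length: the distance between N2 and C5 at the saddle point. In rising order of the length of N2-C5 at the transition state: the 4-bromophenyl member, 2.03 Å, and the 4-pyridyl member, 2.03 Å, and the 3-furyl member, 2.04 Å, and the 2-furyl member, 2.05 Å, about the same; the dimethoxymethyl member, 2.14 Å, and the difluoromethyl member, 2.15 Å, about the same.

Does the N2-C5 distance go along with the barrier in this series?

Among the six members, in every pair that differs in both, the lower barrier in electronic energy above the separated molecules at ωB97M-V/def2-TZVP//B3LYP-D3(BJ)/def2-SVP in the gas phase goes with the longer N2-C5 distance at the transition state; in one further pair the barrier differs though that distance does not.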